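`C[N+:3]([CH-:5][C:9](Cl)=[CH2:1])=[CH2:4]>>C[N:3]1[CH:5]=[C:9](Cl)[CH2:1][CH2:4]1`

`CC(C)(C)[C:9](=[CH2:1])[CH-:5][N+:3](C)=[CH2:4]>>CC(C)(C)[C:9]1=[CH:5][N:3](C)[CH2:4][CH2:1]1`

The pair shown is made of two reactions of a single class: from left to right as drawn, a 1,5-electrocyclisation of a C-vinyl azomethine ylide each time.

Common to the chloro member and the tert-butyl member is the kind of left-hand side: an open chain in which N3 carries a methyl group, a double bond to the methylene carbon C4 and a single bond to C5, and in which C5 is joined to C9, which carries a double bond to the methylene end C1. As drawn, N3 bears the formal positive charge and C5 the formal negative charge. The right-hand side of each member is a neutral five-membered ring with one nitrogen and four carbons. Around that ring the atoms run N3, C5, C9, C1, C4, and back to N3. C4-C1 forms as the one new bond, and it closes the ring. C5-C9 rises to a double bond. N3-C4 drops to a single bond, and C9-C1 drops to a single bond. No pair of atoms bonded on the left-hand side is unbonded on the right-hand side. The one group changed is a chlorine atom in the chloro member and a tert-butyl group in the tert-butyl member. On each side it stands on C9 itself, an atom whose bonds change; on the right-hand side that atom is the ring carbon between C5 and C1.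

Either member's reaction energy is a difference between the reactant and the product, each at its lowest located minimum: right-hand side less left-hand side; lower means further towards the negative; at 1.0 kcal/mol or less apart, two reaction energies are too close to call; the reaction energies compared are electronic ones, for the gas phase; at neither level is a structure relaxed again: reactants and products stand as optimised at B3LYP-D3(BJ)/def2-SVP.

The chloro member has a reaction energy of -36.2 kcal/mol at B3LYP/def2-SVP, the tert-butyl member one of -42.1 kcal/mol; the tert-butyl member's reaction energy is the lower of the two, by 5.9 kcal/mol.

The reaction energies at B3LYP-D3(BJ)/def2-SVP are -36.3 kcal/mol (the chloro member) and -41.7 kcal/mol (the tert-butyl member): a difference of 5.4 kcal/mol, and the tert-butyl member lies lower.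

The tert-butyl member's reaction energy less the chloro member's equals the energy of an exchange on paper, in which the tert-butyl member's reaction runs forwards and the chloro member's backwards.

From B3LYP/def2-SVP to B3LYP-D3(BJ)/def2-SVP, -0.1 kcal/mol is the shift of the chloro member's reaction energy and +0.4 kcal/mol that of the tert-butyl member's; with its sign, the difference is -5.9 kcal/mol before and -5.4 kcal/mol after the change, 0.5 kcal/mol apart.

For this class the count runs over 122 pairs, which draw on 78 reactions: this change of level shifts a reaction energy by 0.6 kcal/mol and the difference within a pair by 0.2 kcal/mol, median sizes; in eight pairs out of ten the difference changes by at most 0.7 kcal/mol; a lower member is named at B3LYP/def2-SVP in 107 pairs; at B3LYP-D3(BJ)/def2-SVP that member stays lower in 105, gives way in none, and the call is too close in 2; this pair is part of that count.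

If the pair is a new one of this class, no correction is applied: the difference at B3LYP/def2-SVP is taken over at B3LYP-D3(BJ)/def2-SVP, and eight times out of ten that misses by 0.7 kcal/mol or less; of the 107 ranked pairs the ranking survives in 105; one reaction energy alone shifts by 0.6 kcal/mol in the median, at least double the 0.2 kcal/mol of a difference; the counts compare one setting with the other and give no verdict on either level.

Held against that rule, this pair's difference changes by 0.5 kcal/mol, within the rule's 0.7 kcal/mol; the ranking is the same both times: the tert-butyl member lies lower at B3LYP/def2-SVP and at B3LYP-D3(BJ)/def2-SVP.

How often such an estimate holds was counted on some computed cases of the class; for further cases it may hold less often.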